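`C[C:3]#[C:4][CH2:6][N@@+:8](C)(c1cc(F)cc(F)c1)[O-:9]`

What can be read off the structures before any energy is known? N8 carries a formal positive charge and four substituents: a methyl group, an aryl ring with two fluorines, the oxygen O9 with a formal negative charge, and the methylene carbon C6. C6 is bonded to C4, one end of the triple bond C3-C4, and C3, the other end, bears a methyl group.

The step as drawn is `C[C:3]#[C:4][CH2:6][N@@+:8](C)(c1cc(F)cc(F)c1)[O-:9]>>C[C:3](=[C:4]=[CH2:6])[O:9][N:8](C)c1cc(F)cc(F)c1`.

The step drawn here, read from left to right, is a [2,3] shift of propargylamine N-oxides to O-allenyl hydroxylamines.

In the drawing, C3-O9 forms and C6-N8 breaks. C3-C4 drops to a double bond and C4-C6 rises to a double bond. The product carries no formal charges.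

How high is the saddle point between these two structures? From which point is that height counted? How far does the number move with the method, and with a continuum around the molecule?

A barrier needs its terms stated, and here the level is ωB97M-V/def2-TZVP//B3LYP-D3(BJ)/def2-SVP in the gas phase, the energies are given in electronic energy and a barrier is counted from the reactant at its lowest located minimum, unless something else is named. The saddle point then stands at a 19.5 kcal/mol barrier in electronic energy above the reactant at its lowest located minimum at ωB97M-V/def2-TZVP//B3LYP-D3(BJ)/def2-SVP in the gas phase.

Is that lowest minimum the start of the path itself? The path sets out from a minimum of its own. Counted from there, the saddle point has a 17.5 kcal/mol barrier in electronic energy above the minimum at the reactant end of the path at ωB97M-V/def2-TZVP//B3LYP-D3(BJ)/def2-SVP in the gas phase.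

Next comes the method. Hold the geometries and vary the functional and the basis set: on the geometries optimised at B3LYP-D3(BJ)/def2-SVP, the saddle point's and those of the minima on both sides, the barrier in electronic energy above the reactant at its lowest located minimum in the gas phase comes to 11.5 kcal/mol at B3LYP-D3(BJ)/def2-SVP, 12.6 kcal/mol at B3LYP-D3(BJ)/6-31G(d), 18.7 kcal/mol at ωB97X-D/6-311+G(d,p), 18.3 kcal/mol at ωB97X-D/def2-TZVP and 19.5 kcal/mol at ωB97M-V/def2-TZVP.

How large is the shift against the geometry's own level? With B3LYP-D3(BJ)/def2-SVP as the reference, ωB97X-D/6-311+G(d,p)//B3LYP-D3(BJ)/def2-SVP gives a barrier, counted from the reactant at its lowest located minimum, that is 7.2 kcal/mol higher, in electronic energy in the gas phase. Likewise, with B3LYP-D3(BJ)/def2-SVP as the reference, ωB97X-D/def2-TZVP//B3LYP-D3(BJ)/def2-SVP gives a barrier, counted from the reactant at its lowest located minimum, that is 6.8 kcal/mol higher, in electronic energy in the gas phase.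

What remains is the medium, with two continuum models for each of two solvents. Going from the gas phase to a conductor-like polarizable continuum model of acetonitrile at B3LYP-D3(BJ)/def2-SVP, in electronic energy, raises the barrier, counted from the reactant at its lowest located minimum, by 1.8 kcal/mol. Next, going from the gas phase to the SMD (solvation model based on density) continuum model of acetonitrile at B3LYP-D3(BJ)/def2-SVP, in electronic energy, raises the barrier, counted from the reactant at its lowest located minimum, by 1.2 kcal/mol. For the other solvent, going from the gas phase to a conductor-like polarizable continuum model of toluene at B3LYP-D3(BJ)/def2-SVP, in electronic energy, raises the barrier, counted from the reactant at its lowest located minimum, by 1.1 kcal/mol. Then, going from the gas phase to the SMD (solvation model based on density) continuum model of toluene at B3LYP-D3(BJ)/def2-SVP, in electronic energy, moves the barrier, counted from the reactant at its lowest located minimum, by 0.8 kcal/mol: the two values count as about the same.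

Where does the step lead?

The step reaches a reaction energy of -26.2 kcal/mol in electronic energy between the minima at the two ends of the path at B3LYP-D3(BJ)/def2-SVP in the gas phase.

The path closes with a reaction energy of -19.7 kcal/mol in electronic energy between the minima at the two ends of the path at ωB97M-V/def2-TZVP//B3LYP-D3(BJ)/def2-SVP in the gas phase.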